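`C/[N+:1]([O-:6])=[CH:9]/C1CC1.CO[CH:2]=[CH2:8]>>CO[C@@H:2]1[C@H:9](C2CC2)[N:1](C)[O:6][CH2:8]1`

`CC/[CH:9]=[N+:1](/C)[O-:6].CO[CH:2]=[CH2:8]>>CC[C@H:9]1[N:1](C)[O:6][CH2:8][C@H:2]1OC`

The pair shown is made of two reactions of a single class: each time, from left to right as drawn, a 1,3-dipolar cycloaddition of a nitrone to an alkene.

The single change between the two reactions is the group on C9: a cyclopropyl group in the cyclopropyl member, an ethyl group in the ethyl member. The left-hand side of each reaction holds two separate molecules. One is the nitrone, in which N1 carries a methyl group and a formal positive charge, is joined to C9 by a double bond, and is bound to O6, which bears a formal negative charge. The other is the alkene, with a double bond between C2 and C8 and a methoxy group on C2. The right-hand side holds one molecule, built around a saturated ring of five atoms that runs N1, O6, C8, C2, C9 and back to N1. Two bonds are new on this side, C9-C2 and O6-C8. C9-N1 drops to a single bond, C2-C8 drops to a single bond, and the formal charges on N1 and O6 are gone. On both sides the varied group is attached directly to C9, an atom whose bonds change: on the left C9 is the doubly bonded carbon of the nitrone, and on the right it is a ring carbon bound to N1 and C2.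

Both reaction energies are defined alike: the difference between the separate, relaxed molecules of the two sides, with the left-hand side subtracted; the same structures, those optimised at B3LYP-D3(BJ)/def2-SVP, are used at both levels; gas phase and electronic energy are common to the four reaction energies; which member has the lower, that is the more negative, reaction energy is said only for differences above 1.0 kcal/mol.

The reaction energies at M06-2X/def2-TZVP are -23.6 kcal/mol (the cyclopropyl member) and -24.8 kcal/mol (the ethyl member); the ethyl member's reaction energy is the lower of the two, by 1.2 kcal/mol.

The cyclopropyl member's reaction energy at ωB97M-V/def2-TZVP amounts to -25.5 kcal/mol, the ethyl member's to -26.1 kcal/mol; the two differ by 0.6 kcal/mol: too close to call.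

Subtracting the cyclopropyl member's reaction energy from the ethyl member's gives the energy of a formal exchange: the ethyl member's reaction forwards, the cyclopropyl member's backwards.

As the level changes, the cyclopropyl member's reaction energy shifts by -1.9 kcal/mol, the ethyl member's by -1.3 kcal/mol; the difference reads -1.2 kcal/mol at M06-2X/def2-TZVP and -0.6 kcal/mol at ωB97M-V/def2-TZVP and so changes by 0.6 kcal/mol.

In this class, where 534 pairs of 643 reactions are counted, the median shift of a reaction energy is 1.7 kcal/mol in size, the median change of a difference 0.3 kcal/mol; eight in ten differences change by 0.6 kcal/mol or less; a lower member is named at M06-2X/def2-TZVP in 381 pairs; at ωB97M-V/def2-TZVP that member stays lower in 357, gives way in none, and the call is too close in 24; this pair is one of the pairs counted for the class.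

For one more pair from the class, the difference at ωB97M-V/def2-TZVP can be put equal to the one at M06-2X/def2-TZVP, a rule that is off by 0.6 kcal/mol or less eight times out of ten; in 357 of the 381 ranked pairs the lower member stays the same; one reaction energy alone shifts by 1.7 kcal/mol in the median, at least double the 0.3 kcal/mol of a difference; whether either level is right in itself, these counts do not say.

Carried over unchanged, this pair's difference would be off by 0.6 kcal/mol, within the 0.6 kcal/mol allowed; and a ranking is possible at M06-2X/def2-TZVP (the ethyl member lower) but not at ωB97M-V/def2-TZVP.

How often such an estimate holds was counted on some computed cases of the class; for further cases it may hold less often.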